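The forecaster had the two drawn structures, the list of bonds that change, the method and the medium. It had no energy, no distance and no charge from the calculation. The starting material is `C/[CH:3]=[CH:7]/[N:2]=[C:9]=O`, a propenyl chain with an isocyanate group on its terminal alkene carbon. C3 carries the methyl group, C7 is the alkene carbon joined to N2, and C9 is the isocyanate carbon, which keeps its oxygen throughout. The product is `C[C@H:3]1[N:2]2[C:9](=O)[C@@H:7]21`. Reading one drawing against the other, two new bonds are needed. C7-C9 forms, and C3-N2 forms. C7 and N2 are already joined, so each new bond closes a three-membered ring, and the two small rings share that edge. The four reacting atoms C3, C7, N2 and C9 make up the ring of the transition state.

From these drawings the forecaster reasoned toward a costly step. It reasoned that the fused product would be a poor trade for the two double bonds that are used up. The step should therefore run strongly against the energy, and the forecaster concluded that the transition state would be late. The forecaster expected both new bonds to be already quite short there. It also argued that the ends which must meet would have poor overlap, and that the activation should be very high for that reason.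

On the two bonds the forecaster thought that N2 would act as the attacking end. It reasoned that the methyl group on C3 would support positive character building up there. C3-N2 should then run in front, in the forecaster's view. It expected C7-C9 to trail and to be somewhat the longer of the two contacts at the saddle point.

Now to the calculated geometry. At the saddle point the calculation gives 1.53 Å for C7-C9 and 2.12 Å for C3-N2 at the transition state. For reference, the finished product has a C7-C9 distance of 1.46 Å at the product end of the path and a C3-N2 distance of 1.48 Å.

A word on bookkeeping before the bonding is described: the charges are IAO charges and the bond orders are of Wiberg's kind, in the IAO basis, at B3LYP-D3(BJ)/def2-SVP. By that measure C7-C9 stands at 81% of its change in bond order at the transition state, and C3-N2 stands at 41% of its change in bond order. As for the sequence, along the path C7-C9 changes before C3-N2. The forecast that C3-N2 would run in front, with C7-C9 the longer contact, did not hold. On the course as a whole, along the path the bonds change in one stage. The old bonds can be read in the same way: the calculation gives C7-C3 with a bond order of 1.37 at the transition state and C7-N2 with a bond order of 0.64. The charges tell where the electrons sit while this happens. The calculation puts C3 with a charge of -0.14 e at the reactant end of the path, and then C3 with a charge of 0.07 e at the transition state. The nitrogen goes from N2 with a charge of -0.27 e at the reactant end of the path to N2 with a charge of -0.34 e at the transition state.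

What does the step cost? For the energies, what follows is electronic energy at ωB97M-V/def2-TZVP on geometries from B3LYP-D3(BJ)/def2-SVP in the gas phase wherever nothing else is named, with each barrier counted from the minimum at the reactant end of the path. The calculation gives a barrier of 68.0 kcal/mol in electronic energy above the minimum at the reactant end of the path at ωB97M-V/def2-TZVP//B3LYP-D3(BJ)/def2-SVP in the gas phase. Across the whole step it gives a reaction energy of 43.7 kcal/mol in electronic energy between the minima at the two ends of the path at ωB97M-V/def2-TZVP//B3LYP-D3(BJ)/def2-SVP in the gas phase.

That leaves the four items to be checked one by one. On the height of the climb: the blind forecast of 60.0 kcal/mol for the barrier in electronic energy above the minimum at the reactant end of the path at ωB97M-V/def2-TZVP//B3LYP-D3(BJ)/def2-SVP in the gas phase came out 8.0 kcal/mol too low. On where the saddle point lies along the way: the blind forecast that the transition state would be late holds: the transition state is late. On the carbon-carbon contact: the blind forecast of 2.05 Å for C7-C9 at the transition state came out 0.52 Å too long. On the carbon-nitrogen contact: the forecast of 1.95 Å for C3-N2 came out 0.17 Å too short.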